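Student: How high is the barrier when `C[CH2:6][CH2:1][O:5][CH2:8]C` falls apart into propene, acetaldehyde and dihydrogen, and what does the transition state look like?

Tutor: Let me begin with someone who saw only the structures. The forecaster thought of a hydrogen-shift fragmentation through a ring of six atoms. It reasoned that the moving hydrogen would pair with a second hydrogen and would not settle on a carbon or oxygen end. The forecaster argued that this should be a costly way to come apart, since two carbon-hydrogen bonds and one carbon-oxygen bond would have to be given up. It reasoned that the two new pi bonds would still be unfinished at the top and could repay little there. The forecaster held that the methyl groups and the oxygen lone pairs would help only slightly. From that it expected a very tall barrier.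

On the geometry, the forecaster reasoned that the lone pairs on O5 should assist the departure of H8. It therefore expected C8-H8 to be less stretched than C6-H6. The forecaster thought that C6 would have to wait for the loosening at C1 and that C6-H6 should be the longer of the two. Bond making and bond breaking were expected to be about equally advanced, and so the forecaster guessed a central transition state.

Now the structures themselves, written with labels as `C[CH2:8][O:5][CH2:1][CH2:6]C>>C[CH:6]=[CH2:1].[H][H].C[CH:8]=[O:5]`. C6-H6 breaks, C8-H8 breaks and C1-O5 breaks, while H6-H8 forms. C6-C1 rises to a double bond and O5-C8 rises to a double bond. The six reacting atoms make up the ring.

In the calculation the path has a single stage, and along the path C6-H6 and C8-H8 change together. The saddle point shows H6-H8 at 0.94 Å and C6-H6 at 1.45 Å and C1-O5 at 2.13 Å and C8-H8 at 1.48 Å at the transition state. For reference, the starting ether has a C6-H6 distance of 1.10 Å at the reactant end of the path, a C8-H8 distance of 1.11 Å and a C1-O5 distance of 1.41 Å. The motion across the top belongs to a single imaginary frequency of 983i cm-1. Within that mode, C8-H8 makes up 38% of the stretching of the four forming and breaking bonds in the imaginary mode, and C1-O5 makes up 2% of the stretching of the four forming and breaking bonds in the imaginary mode.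

How far have the bonds changed? A word on definitions: bond orders are Wiberg bond orders in the IAO basis and charges are IAO charges, at B3LYP-D3(BJ)/def2-SVP. The calculation gives an H6-H8 bond order of 0.47 at the transition state and a C1-O5 bond order of 0.32. Across the set, the four forming and breaking bonds have made 58% of their change in bond order on average. The two bonds that become pi bonds show a C6-C1 bond order of 1.50 and an O5-C8 bond order of 1.50.

Now the energy you asked about. The convention: the level is M06-2X/def2-TZVP//B3LYP-D3(BJ)/def2-SVP in the gas phase and the energies are given in electronic energy, unless something else is named; a barrier is counted from the minimum at the reactant end of the path. The calculation gives a barrier of 78.6 kcal/mol in electronic energy above the minimum at the reactant end of the path at M06-2X/def2-TZVP//B3LYP-D3(BJ)/def2-SVP in the gas phase. For the whole step it gives a reaction energy of 36.3 kcal/mol in electronic energy between the minima at the two ends of the path at M06-2X/def2-TZVP//B3LYP-D3(BJ)/def2-SVP in the gas phase.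

That leaves the guesses, one at a time. On the height: the blind forecast of 71.0 kcal/mol for the barrier in electronic energy above the minimum at the reactant end of the path at M06-2X/def2-TZVP//B3LYP-D3(BJ)/def2-SVP in the gas phase came out 7.6 kcal/mol too low. On the hydrogen leaving C6: the blind forecast of 1.50 Å for C6-H6 at the transition state came out 0.05 Å too long, which counts as a hit. On the hydrogen leaving C8: the forecast of 1.35 Å for C8-H8 came out 0.13 Å too short, which counts as a hit. On the place of the saddle point along the path: the blind forecast that the transition state would be central holds: the saddle point is central.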